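Look at the groups around the reacting atoms, and you find a fluorine on one bridgehead carbon and a nitrophenyl group on the alkene carbon beside it: `O=[N+]([O-])c1ccc([C:7]2=[CH:1][C@H:5]3[O:3][C:2](=O)[C@:6]2(F)[CH:8]=[CH:11]3)cc1>>O=[C:2]=[O:3].O=[N+]([O-])c1ccc(-[c:7]2[c:6](F)[cH:8][cH:11][cH:5][cH:1]2)cc1`. As drawn, from left to right, this step is a retro-Diels-Alder loss of carbon dioxide from the bicyclic adduct of a 2-pyrone and an alkyne.

Which atoms are those? C6 is the fluorinated bridgehead: it carries the fluorine and is bonded to C2, C7 and C8. C5 is the other bridgehead: it carries one hydrogen and is bonded to O3, C1 and C11. Three bridges of two atoms each join them. One is the lactone bridge, O3 and C2, where C2 also bears the carbonyl oxygen. One is C7 and C1, a double bond with the nitrophenyl group on C7 and a hydrogen on C1. The third is C8 and C11, a double bond with one hydrogen on each carbon.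

Which bonds change? C6-C2 breaks, and C5-O3 breaks. The lactone bridge becomes carbon dioxide, in which O3-C2 rises to a double bond. What is new on the other side is a benzene ring of C1, C5, C11, C8, C6 and C7. In it C6-C7, C6-C8, C5-C1 and C11-C5 gain double-bond character, and C7-C1 and C8-C11, drawn double in the reactant, are ring bonds of the benzene. C6 now bears the fluorine as its one substituent, and C5 its one hydrogen.

Measured from the reactant at its lowest located minimum, the two barriers share one level, B3LYP-D3(BJ)/def2-SVP in the gas phase, which also gave geometries and harmonic frequencies; in this class one molecule passes through the saddle point. A barrier with zero-point energy is the electronic barrier plus the change in the energy that vibrations retain at absolute zero. In electronic energy the barrier is 14.0 kcal/mol, with zero-point energy 12.4 kcal/mol: this step's correction comes to -1.6 kcal/mol. In the 356 steps counted for this class the median correction is -1.7 kcal/mol, four in five from -1.9 kcal/mol to -1.5 kcal/mol; this step's correction lies inside that range. Taking 1.7 kcal/mol off the electronic barrier of each of these steps gave the one with zero-point energy to within 0.2 kcal/mol in at least four cases in five: the margin to keep. 14.0 kcal/mol less 1.7 kcal/mol leaves 12.3 kcal/mol; computed: 12.4 kcal/mol; the gap, 0.1 kcal/mol, lies inside the margin.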